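The 3-furyl member is drawn as `c1cc(-c2ccoc2)[n:9][c:4]([N:1]=[N+:6]=[N-:3])c1>>c1cc(-c2ccoc2)[n:9]2[n:3][n:6][n:1][c:4]2c1`, and the 4-(methoxycarbonyl)phenyl member as `COC(=O)c1ccc(-c2ccc[c:4]([N:1]=[N+:6]=[N-:3])[n:9]2)cc1>>COC(=O)c1ccc(-c2ccc[c:4]3[n:1][n:6][n:3][n:9]23)cc1`. Read from left to right, both reactions drawn here are of one class: each is an azide-tetrazole ring closure.

One thing changes between the two structures: the group on the pyridine ring. In the 3-furyl member that group is a furan ring, five atoms with one oxygen among them. In the 4-(methoxycarbonyl)phenyl member it is a benzene ring carrying a methyl ester at the para position. Each starting molecule is a pyridine with two substituents, one on each of the two carbons bonded to the ring nitrogen N9. C4 carries the azide group, and the other carbon carries the changed group. The azide is a chain of three nitrogens: N1 is bonded to C4, N6 in the middle has a formal plus charge, and N3 at the end has a formal minus charge.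

In both members the drawing shows one new bond: N9-N3 forms. No bond breaks. C4-N1 gains double-bond character. The changed group stands on neither N9 nor C4: its carbon is next to N9, an atom that gains a bond. Each product has a tetrazole ring, four nitrogens and one carbon, fused to the six-membered pyridine ring, and it is drawn with no formal charges. In the product, N9 is the fusion nitrogen, bonded to C4, N3 and the carbon bearing the group.

All barriers here come from one level, B3LYP-D3(BJ)/def2-SVP, in the gas phase; one set of geometries, from B3LYP-D3(BJ)/def2-SVP, serves both kinds of energy, and the harmonic frequencies come from there too; a barrier means, for both members, the height above the reactant at its lowest located minimum; no lower barrier is named where the two lie within 1.0 kcal/mol; for the free energies every molecule counts as an ideal gas at 1 atm and 298.15 K. For the 3-furyl member the barrier in electronic energy is 19.6 kcal/mol, for the 4-(methoxycarbonyl)phenyl member it is 20.9 kcal/mol: the 3-furyl member has the lower barrier, by 1.3 kcal/mol. The barriers in free energy are 20.1 kcal/mol for the 3-furyl member and 22.1 kcal/mol for the 4-(methoxycarbonyl)phenyl member; the 3-furyl member's is the lower by 2.0 kcal/mol. Between electronic energy and free energy the two barriers move by +0.5 kcal/mol (the 3-furyl member) and +1.2 kcal/mol (the 4-(methoxycarbonyl)phenyl member); the gap between the two, counted as the 4-(methoxycarbonyl)phenyl member's barrier less the 3-furyl member's, changes from +1.3 kcal/mol to +2.0 kcal/mol, by 0.7 kcal/mol. Over 424 counted pairs, made of 368 reactions of this class, the sizes of the moves have these medians: 0.3 kcal/mol for a barrier, 0.1 kcal/mol for a gap; for eight of ten gaps the move is 0.3 kcal/mol or less; of the 82 pairs whose gap is called in electronic energy, the order in free energy is the same in 79, the reverse in none and too close to call in 3; this pair is among those counted. For a further pair of this class, the gap in free energy is estimated as the gap in electronic energy, plus or minus 0.3 kcal/mol in eight cases of ten; a barrier by itself moves by 0.3 kcal/mol in the median, at least twice as far as a gap (0.1 kcal/mol); what is counted is what the change of the kind of energy does to a pair's gap, not the error of the harmonic treatment. The gap of this pair moves by 0.7 kcal/mol, which lies beyond the 0.3 kcal/mol that covers eight cases of ten; the order of the two holds, with the 3-furyl member the lower in electronic energy as in free energy.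

How often such an estimate holds was counted on some computed cases of the class; for further cases it may hold less often.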